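`C/C(c1ccccn1)=[C:7]1\[CH2:6][C:5](=O)[O:4]1>>CC(c1ccccn1)=[C:7]=[CH2:6].O=[C:5]=[O:4]`

`CC(=O)O/C(C)=[C:7]1/[CH2:6][C:5](=O)[O:4]1>>CC(=O)OC(C)=[C:7]=[CH2:6].O=[C:5]=[O:4]`

Each of the two reactions drawn here, read from left to right, is a loss of carbon dioxide from a 4-alkylidene beta-lactone to an allene.

One group is swapped between the two structures: the 2-pyridyl member carries a 2-pyridyl ring, bound through the ring carbon next to the nitrogen, and the acetoxy member carries an acetoxy group, bound at that same place through its ester oxygen. Everything else in the two reactants is identical. Each reactant is built on a four-membered lactone ring of three carbons and one oxygen, with an exocyclic carbon-carbon double bond on the ring carbon that bears the ring oxygen. Going round the ring, O4 is joined to the carbonyl carbon C5, C5 to the methylene carbon C6, C6 to C7, and C7 back to O4. In both members two ring bonds break, C6-C5 and O4-C7, and the ring comes apart into two fragments. C6-C7 rises to a double bond, and C5-O4 rises to a double bond. The swapped group stands on the unlabelled alkene carbon, which also carries a methyl group and is double-bonded to C7. That carbon is the neighbour of C7, a ring atom whose bond to O4 is lost. The products are carbon dioxide, made of C5, O4 and the carbonyl oxygen, and an allene with C7 as its central carbon, C6 as its methylene end, and the methyl and the swapped group on the other end.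

The numbers compared are barriers at B3LYP-D3(BJ)/def2-SVP in the gas phase; the two barriers have the same kind of zero: the reactant at its lowest located minimum; each structure is optimised at B3LYP-D3(BJ)/def2-SVP, and the harmonic frequencies are computed on it at the same level; which barrier is the lower is said only for gaps over 1.0 kcal/mol; 298.15 K and 1 atm, ideal gas, are the conditions of the free energies.

The 2-pyridyl member's barrier stands at 47.8 kcal/mol and the acetoxy member's at 48.5 kcal/mol in electronic energy: 0.7 kcal/mol apart, and so too close to call.

The 2-pyridyl member comes to a barrier of 43.8 kcal/mol in free energy, the acetoxy member to one of 46.0 kcal/mol; the gap is 2.2 kcal/mol, and the lower barrier is the 2-pyridyl member's.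

The change from electronic energy to free energy moves the 2-pyridyl member's barrier by -4.0 kcal/mol and the acetoxy member's by -2.5 kcal/mol; with its sign, as the acetoxy member's barrier less the 2-pyridyl member's, the gap reads +0.7 kcal/mol and then +2.2 kcal/mol: a move of 1.5 kcal/mol.

For the 48 pairs counted in this class, which 48 reactions make up, a barrier's move has a median size of 4.0 kcal/mol, a gap's move one of 0.6 kcal/mol, and eight of ten gaps move by no more than 0.8 kcal/mol; the order that is called in electronic energy, in 35 pairs, stands in free energy in 31, is turned round in none and is too close to call in 4; this pair is one of those counted.

When a further pair of the class is taken up, what the gap is in electronic energy serves as the estimate in free energy, and eight of ten stay within 0.8 kcal/mol of that; a single barrier is another matter: its median move, 4.0 kcal/mol, is at least twice the gap's, 0.6 kcal/mol; these numbers are on the change of the kind of energy alone, not on how true the harmonic treatment is.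

This pair's gap moves by 1.5 kcal/mol, beyond the allowance of 0.8 kcal/mol; and an order that cannot be called in electronic energy is called in free energy: the lower barrier is the 2-pyridyl member's.

How often such an estimate holds was counted on some computed cases of the class; for further cases it may hold less often.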